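Start with what sits where, because the whole argument grows from it. Here is the step on the board: `N#CC[N:2]=[N+:7]=[N-:5].CCOC(=O)C[C:8]#[CH:6]>>CCOC(=O)C[c:8]1[n:2](CC#N)[n:7][n:5][cH:6]1`. N2 of the azide carries a methylene with the cyano group on it. C8 of the alkyne carries a methylene that leads to the ester group. C6 is the terminal alkyne carbon and holds one hydrogen.

The step drawn here, read from left to right, is a 1,3-dipolar cycloaddition of an azide to an alkyne.

Which bonds must form? N2-C8 forms and N5-C6 forms in the same step. The product carries a five-membered ring.

What would you predict from the structures alone? The forecaster reasoned that the cyano group would lower the azide's orbital energies by induction. It expected this to take something off the barrier. The forecaster assumed that the methylene would insulate the ester group from the alkyne. It expected N2 next to the substituted carbon C8 to offset part of that gain. The forecaster reasoned that exchanging one pi bond of the alkyne and one of the azide for two sigma bonds should be favourable, and that the new ring should add to this.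

How high is the saddle point, then? What follows is electronic energy at ωB97M-V/def2-TZVP on geometries from B3LYP-D3(BJ)/def2-SVP in the gas phase, with each barrier counted from the separated molecules, wherever nothing else is named. The calculation arrives at a barrier that comes to 15.2 kcal/mol in electronic energy above the separated molecules at ωB97M-V/def2-TZVP//B3LYP-D3(BJ)/def2-SVP in the gas phase. The blind forecast of 26.5 kcal/mol for the barrier in electronic energy above the separated molecules at ωB97M-V/def2-TZVP//B3LYP-D3(BJ)/def2-SVP in the gas phase was 11.3 kcal/mol too high.

Now keep the starting point and change the kind of energy. Next comes a barrier that comes to 16.4 kcal/mol in electronic energy with zero-point energy above the separated molecules at ωB97M-V/def2-TZVP//B3LYP-D3(BJ)/def2-SVP in the gas phase. The following stop is a barrier that comes to 15.8 kcal/mol in enthalpy above the separated molecules at ωB97M-V/def2-TZVP//B3LYP-D3(BJ)/def2-SVP in the gas phase. Then you reach a barrier that comes to 29.1 kcal/mol in free energy (harmonic, 1 atm) above the separated molecules at ωB97M-V/def2-TZVP//B3LYP-D3(BJ)/def2-SVP in the gas phase.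

What about the soft vibrations? The treatment of low modes after Grimme gives each vibration an entropy between that of a harmonic oscillator and that of a free rotor, the softer the vibration the closer to the rotor, while zero-point energy and enthalpy stay harmonic. That treatment brings a barrier that comes to 30.1 kcal/mol in free energy (low modes after Grimme, 1 atm) above the separated molecules at ωB97M-V/def2-TZVP//B3LYP-D3(BJ)/def2-SVP in the gas phase. And the standard state? The harmonic modes bring a barrier that comes to 27.2 kcal/mol in free energy (harmonic, 1 M) above the separated molecules at ωB97M-V/def2-TZVP//B3LYP-D3(BJ)/def2-SVP in the gas phase. The Grimme treatment brings a barrier that comes to 28.2 kcal/mol in free energy (low modes after Grimme, 1 M) above the separated molecules at ωB97M-V/def2-TZVP//B3LYP-D3(BJ)/def2-SVP in the gas phase.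

Now move the zero, since the two partners also form a complex. From that minimum you face a barrier that comes to 23.1 kcal/mol in electronic energy above the complex of the two partners at ωB97M-V/def2-TZVP//B3LYP-D3(BJ)/def2-SVP in the gas phase. The same minimum also carries a barrier that comes to 24.2 kcal/mol in free energy (harmonic, 1 atm) above the complex of the two partners at ωB97M-V/def2-TZVP//B3LYP-D3(BJ)/def2-SVP in the gas phase. Counted from the complex of the two partners the barrier in electronic energy at B3LYP-D3(BJ)/def2-SVP in the gas phase is 10.7 kcal/mol higher than counted from the separated molecules. One caution: in a basis of this size each partner borrows the other's basis functions once the two are close, which lowers the complex and the transition state by a few kcal/mol against the separated molecules (basis-set superposition).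

Where does the step lead?

The blind forecast of -59.0 kcal/mol for the reaction energy in electronic energy between the separate, relaxed molecules of the two sides at ωB97M-V/def2-TZVP//B3LYP-D3(BJ)/def2-SVP in the gas phase was 19.5 kcal/mol too high. The step has a reaction energy of -78.5 kcal/mol in electronic energy between the separate, relaxed molecules of the two sides at ωB97M-V/def2-TZVP//B3LYP-D3(BJ)/def2-SVP in the gas phase. The path has a reaction energy of -70.4 kcal/mol in electronic energy between the minima at the two ends of the path at ωB97M-V/def2-TZVP//B3LYP-D3(BJ)/def2-SVP in the gas phase. The calculation reports a reaction energy of -69.1 kcal/mol in electronic energy between the minima at the two ends of the path at B3LYP-D3(BJ)/def2-SVP in the gas phase.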